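Question: for the oxygen transfer from `CC(=O)OO` to `C=CSC`, how high is the barrier at each of the levels applied to the same optimised structures?

Answer. Start with the structures as drawn. In `CS[CH:6]=[CH2:4]` the double bond joins C6 and C4. C6 bears the methylthio group and one hydrogen; C4 is an unsubstituted methylene end. In `C[C:3](=[O:1])[O:10][OH:7]` the carbonyl carbon C3 carries a methyl group, the carbonyl oxygen O1 and the peroxy oxygen O10. O10 is bonded to the terminal oxygen O7, and O7 holds H7.

The products are `CS[C@@H:6]1[CH2:4][O:7]1` and `C[C:3]([OH:1])=[O:10]`. O7 ends up bonded to both alkene carbons, so C4-O7 forms and C6-O7 forms, which closes a three-membered ring of two carbons and one oxygen. C4-C6 drops to a single bond. On the peracid side O7-O10 breaks and O7-H7 breaks. The hydrogen is passed to the former carbonyl oxygen, where H7-O1 forms. C3-O1 drops to a single bond, while O10-C3 rises to a double bond. The whole change reads `CS[CH:6]=[CH2:4].C[C:3](=[O:1])[O:10][OH:7]>>CS[C@@H:6]1[CH2:4][O:7]1.C[C:3]([OH:1])=[O:10]`.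

The saddle point of this step and the minima on both sides were optimised at B3LYP-D3(BJ)/def2-SVP in the gas phase; every other level is a single point on those geometries. Three things are open. What barrier does each level give? What does the dispersion term do to it? How large is the shift against the geometry's own level?

A convention comes before any energy: barriers are counted from the separated molecules; unless something else is named they are given in electronic energy, in the gas phase, at B3LYP-D3(BJ)/def2-SVP.

As for the barriers, on the geometries optimised at B3LYP-D3(BJ)/def2-SVP, the saddle point's and those of the minima on both sides, the barrier in electronic energy above the separated molecules in the gas phase comes to 9.4 kcal/mol at B3LYP-D3(BJ)/def2-SVP, 13.7 kcal/mol at B3LYP/def2-SVP, 13.5 kcal/mol at PBE0-D3(BJ)/def2-SVP and 14.7 kcal/mol at PBE0-D3(BJ)/def2-TZVP.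

The dispersion term has a number of its own: at B3LYP-D3(BJ)/def2-SVP, in electronic energy, the D3(BJ) dispersion term lowers the barrier, counted from the separated molecules, by 4.3 kcal/mol.

Now the shifts against the level of the geometry, in the same order of levels. For the other hybrid with the same basis set, in electronic energy in the gas phase, the change from B3LYP-D3(BJ)/def2-SVP to PBE0-D3(BJ)/def2-SVP//B3LYP-D3(BJ)/def2-SVP raises the barrier, counted from the separated molecules, by 4.1 kcal/mol. With the triple-zeta basis set, in electronic energy in the gas phase, the change from B3LYP-D3(BJ)/def2-SVP to PBE0-D3(BJ)/def2-TZVP//B3LYP-D3(BJ)/def2-SVP raises the barrier, counted from the separated molecules, by 5.3 kcal/mol.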